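`CO[C:8]1=[C:1](Cl)[CH2:4][O:5][C:3](=O)[CH2:2]1>>CO[C:8]([C:1](Cl)=[CH2:4])=[CH2:2].O=[C:3]=[O:5]`

`O=[C:3]1[CH2:2][C:8](c2cc(F)cc(F)c2)=[C:1](Cl)[CH2:4][O:5]1>>O=[C:3]=[O:5].Fc1cc(F)cc([C:8](=[CH2:2])[C:1](Cl)=[CH2:4])c1`

Each of the two reactions drawn here, read from left to right, is a retro-hetero-Diels-Alder loss of carbon dioxide from a 3,6-dihydro-2-pyranone to a diene.

Same in the methoxy member and the 3,5-difluorophenyl member: one six-membered ring, five carbons and one oxygen, plus a chlorine on the ring. Walking round it: C8, C1, C4, O5, C3, C2, then back to C8. C8-C1 is the ring double bond, and C1 carries the chlorine. C4 is a methylene joined to the ring oxygen O5. C3 is the carbonyl carbon, bonded to O5, to its carbonyl oxygen and to C2. C2 is the second methylene and closes the ring at C8.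

Bond changes are the same for both members. Two ring bonds break, C2-C3 and C4-O5, and that opens the ring at two places. C2-C8 rises to a double bond, C1-C4 rises to a double bond, and O5-C3 rises to a double bond. C8-C1 drops to a single bond.

The one thing that differs is the group on C8: a methoxy group, attached through its oxygen, or a 3,5-difluorophenyl ring, attached through a ring carbon. Neither breaking bond touches C8, but C8 is directly bonded to C2, one end of the breaking bond C2-C3, and C2-C8 and C8-C1 both change order.

Products: carbon dioxide, built from C3, O5 and the carbonyl oxygen, and an open-chain diene with C2, C8, C1 and C4 in a row, chlorine on C1 and the group on C8.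

The numbers compared are electronic energies in the gas phase; both levels use one set of geometries, optimised at B3LYP-D3(BJ)/def2-SVP; the zero of both barriers is the reactant at its lowest located minimum; at 1.0 kcal/mol or less a gap counts as too close to call.

At B3LYP-D3(BJ)/def2-SVP, the methoxy member has a barrier of 32.5 kcal/mol and the 3,5-difluorophenyl member one of 40.1 kcal/mol; the methoxy member's is the lower by 7.6 kcal/mol.

The barriers at ωB97M-V/def2-TZVP are 35.8 kcal/mol for the methoxy member and 46.1 kcal/mol for the 3,5-difluorophenyl member, a gap of 10.3 kcal/mol with the methoxy member as the lower.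

With the change of level the methoxy member's barrier moves by +3.3 kcal/mol and the 3,5-difluorophenyl member's by +6.0 kcal/mol; taken as the 3,5-difluorophenyl member's barrier less the methoxy member's, the gap is +7.6 kcal/mol at B3LYP-D3(BJ)/def2-SVP and +10.3 kcal/mol at ωB97M-V/def2-TZVP, a move of 2.7 kcal/mol.

Among 387 counted pairs that 306 reactions of the class form, the sizes of the moves have these medians: 5.7 kcal/mol for a barrier, 0.6 kcal/mol for a gap; for eight of ten gaps the move is 1.3 kcal/mol or less; counted over the 267 pairs whose gap is called at B3LYP-D3(BJ)/def2-SVP: the same order at ωB97M-V/def2-TZVP in 226, the other order in none, too close to call in 41; this pair is one of those counted.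

Where a further pair of the class comes in, the gap at B3LYP-D3(BJ)/def2-SVP stands for the gap at ωB97M-V/def2-TZVP, give or take 1.3 kcal/mol in eight cases of ten; the barriers themselves move at least twice as far: 5.7 kcal/mol in the median against 0.6 kcal/mol; these numbers leave aside how near either level comes to the truth.

Here the gap moves by 2.7 kcal/mol, which is beyond the allowance of 1.3 kcal/mol; the methoxy member has the lower barrier at B3LYP-D3(BJ)/def2-SVP and at ωB97M-V/def2-TZVP alike: the order holds.

How often such an estimate holds was counted on some computed cases of the class; for further cases it may hold less often.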